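`CO[C@@:3]12[CH:9]=[CH:7][C@@H:11]([O:10][C:5]1=O)[C:1](OC)=[CH:2]2>>CO[c:3]1[cH:9][cH:7][cH:11][c:1](OC)[cH:2]1.O=[C:5]=[O:10]`

`CO[C@@:3]12[CH:9]=[CH:7][C@@H:11]([O:10][C:5]1=O)[C:1](C(F)(F)F)=[CH:2]2>>CO[c:3]1[cH:9][cH:7][cH:11][c:1](C(F)(F)F)[cH:2]1.O=[C:5]=[O:10]`

Each of the two reactions drawn here, read from left to right, is a retro-Diels-Alder loss of carbon dioxide from the bicyclic adduct of a 2-pyrone and an alkyne.

One group on C1 separates the two structures: the methoxy member carries a methoxy group there, and the trifluoromethyl member carries a trifluoromethyl group. Each molecule is a bicyclic lactone with bridgeheads C3 and C11. Three bridges join these two carbons: the alkene C9-C7, the alkene C2-C1, and the lactone bridge of C5 and O10, with C5 as the carbonyl carbon. C3 carries a methoxy group in both members.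

Two bonds break in both reactions, C3-C5 and C11-O10, and these two cuts remove the whole lactone bridge. No new bond joins atoms that were apart in the reactant. O10-C5 rises to a double bond. In the six-membered carbon ring, C3-C9, C3-C2, C7-C11 and C11-C1 gain double-bond character, while C9-C7 and C2-C1 give up part of theirs.

C1 belongs to neither breaking bond. It is bonded directly to C11, so the changed group sits next to a reacting atom, on the carbon beside the C11 end of C11-O10. C2 stands between C1 and C3.

The carbons C3, C9, C7, C11, C1 and C2 end up as a benzene ring, while C5 and O10 leave with the carbonyl oxygen as carbon dioxide. The methoxy member gives a benzene with two methoxy groups, and the trifluoromethyl member gives a benzene with one methoxy group and one trifluoromethyl group, in each case with C2 between the two substituted carbons.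

The two barriers have the same kind of zero: the reactant at its lowest located minimum; two barriers that lie 1.0 kcal/mol or less apart count as too close to call; both media use one set of geometries, optimised in the gas phase; every barrier below is an electronic energy at B3LYP-D3(BJ)/def2-SVP.

In the gas phase the barrier is 14.5 kcal/mol for the methoxy member and 12.6 kcal/mol for the trifluoromethyl member; between the two lies a gap of 1.9 kcal/mol, the trifluoromethyl member being the lower.

The barriers in a conductor-like polarizable continuum model of acetonitrile are 13.3 kcal/mol for the methoxy member and 12.1 kcal/mol for the trifluoromethyl member: the two lie 1.2 kcal/mol apart, and the trifluoromethyl member has the lower barrier.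

The change from the gas phase to the conductor-like model of acetonitrile moves the methoxy member's barrier by -1.2 kcal/mol and the trifluoromethyl member's by -0.5 kcal/mol; the trifluoromethyl member's barrier less the methoxy member's makes a gap of -1.9 kcal/mol before the change and of -1.2 kcal/mol after, a move of 0.7 kcal/mol.

Over 329 counted pairs, made of 247 reactions of this class, barriers move by 1.0 kcal/mol in the median, gaps by 0.4 kcal/mol, each taken without its sign; in eight of ten pairs the gap moves by 0.7 kcal/mol at most; 129 of the pairs have a gap that is called in the gas phase: in the conductor-like model of acetonitrile the order is kept in 109 of these, turned round in none and too close to call in 20; this pair is one of those counted.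

If a further pair of this class is in question, the gap in the conductor-like model of acetonitrile is estimated as the gap in the gas phase, plus or minus 0.7 kcal/mol in eight cases of ten; the barriers themselves move at least twice as far: 1.0 kcal/mol in the median against 0.4 kcal/mol; how true the continuum model is lies outside these numbers.

For this pair the gap's move is 0.7 kcal/mol: within the 0.7 kcal/mol that covers eight cases of ten; the order of the two holds, with the trifluoromethyl member the lower in the gas phase as in the conductor-like model of acetonitrile.

How often such an estimate holds was counted on some computed cases of the class; for further cases it may hold less often.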